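A: Rings first. `c1c[n:7]c2c(S([N:1]3CCC[C@H:8]3[C:2](=[O:6])[NH:3][c:4]3ccccc3C(C)C)(=O)=O)cccc2c1`, compound P, holds a benzene ring, a pyrrolidine ring and a quinoline. A sulfonyl group ties N1 of the pyrrolidine to the carbocyclic half of the quinoline, on the carbon beside the fusion carbon that bears N7. C8 of the pyrrolidine carries the amide carbon C2, and N3 joins C2 to C4 of the benzene ring, whose neighbouring carbon holds an isopropyl group.

B: `[O:12]=[C:10]([NH:11][c:9]1cc2OC(C)(C)[C@@H](O)Cc2c(c1[N+](=O)[O-])N1CCCCC1)C`, compound Q, fuses a benzene ring to a ring containing oxygen, which carries a hydroxyl group and a pair of methyl groups. A piperidine ring hangs from the benzene ring through its nitrogen, and a nitro group sits between that carbon and C9. N11 links C9 to the acetyl carbon C10.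

A: Each shows a turn around the bond from carbon to nitrogen of an N-aryl amide.

B: Alike at the moving part: N3 and N11 each bear a hydrogen, a carbonyl carbon and a ring carbon, and each ring carbon has a substituted neighbour. The differences: C2 carries the ring carbon C8 where C10 carries a methyl group, and the neighbour of C4 holds isopropyl where the neighbour of C9 holds nitro.

A: The neural network potential OrbMol v2 supplied both geometries and energies. Take compound P first, and read the amide outward from O6.

B: C4 and H3 of compound P trade places: C4 is on the side of O6 in the first minimum, H3 in the second minimum.

A: The axis itself comes next. C2-N3 of compound P reads 1.44 Å at the saddle, against 1.35 Å in the first minimum and 1.36 Å in the second minimum.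

B: The arm beyond C8 holds N1 and N7, and H3 is the atom to track against both. The distance H3···N1 of compound P reads 3.7 Å at the transition state, against 2.3 Å in the first minimum and 4.0 Å in the second minimum. The distance H3···N7 of compound P reads 4.6 Å at the saddle point, against 2.0 Å in the first minimum and 5.2 Å in the second minimum.

A: C2-N3 has company on this path. C4-N3 of compound P turns as well on the way. A turn about C2-C8 of compound P comes with the motion.

B: Now the energies. Gas-phase electronic energy is meant, counted from the first minimum. The path crosses a 24.0 kcal/mol barrier for compound P. A single starting conformer stands behind each barrier. Counted from the start, the final form of compound P is 13.5 kcal/mol higher.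

A: The other amide has the same layout, with O12 in place of O6 and H11 on N11. C9 and H11 of compound Q trade places: C9 is on the side of O12 in the first minimum, H11 in the second minimum. C10-N11 of compound Q reads 1.45 Å in the transition state, against 1.38 Å in the first minimum and 1.38 Å in the second minimum.

B: The ring side of the nitrogen joins in here as well. A turn about N11-C9 of compound Q comes with the motion.

A: Its energy profile then shows a climb of 15.5 kcal/mol to the saddle point for compound Q. The end of compound Q lies 6.2 kcal/mol above the start.

B: Set the pair side by side. Compound Q passes over a barrier 8.5 kcal/mol lower than that of compound P.

A: The drawings carry a sulfonyl arm and an isopropyl group on one side, a methyl and a nitro group on the other. These are different molecules, so a gap in barrier need not come from the axis alone.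

B: Each path starts and ends on a structure drawn alike, with every bond intact. One way over the top was found for each molecule, and more may exist.

A: On the method, a last line. The potential aims to copy ωB97M-V with def2-TZVPD.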